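Look first at what is drawn, here for the fluoro member: `C/[N:8]=[C:1](\C)[O:2][c:5]1ccc(F)cc1>>C[N:8]([C:1](C)=[O:2])[c:5]1ccc(F)cc1`. What sits on the reacting atoms? N8 carries a methyl group, C1 carries a methyl group, and O2 links C1 to the ring carbon C5. You can read the bond changes straight off the two sides. C5-N8 forms and C5-O2 breaks, so the ring moves from oxygen to nitrogen. O2-C1 rises to a double bond and C1-N8 drops to a single bond.

The hydrogen member starts from `C/[N:8]=[C:1](\C)[O:2][c:5]1ccccc1`. So what has been changed? One group, and you find it in the ring, on the carbon para to C5. It sits on no atom that gains or loses a bond, and on no neighbour of one.

What would you reason from these structures alone? The forecaster pictured N8 swinging onto C5 with its lone pair, and it expected the ring to carry a share of negative charge at the transition state. A para fluorine should help that charge by its inductive pull. Its lone pairs should push density back onto C5 and cancel part of that help. The forecaster reasoned that the two effects would largely offset, with some inductive help left over. The forecaster concluded that the fluoro member would have the lower barrier, and that the gap would be only that leftover.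

What follows is electronic energy at ωB97M-V/def2-TZVP on geometries from B3LYP-D3(BJ)/def2-SVP in the gas phase wherever nothing else is named, with each barrier counted from the reactant at its lowest located minimum. On the direction: the blind forecast that the fluoro member would have the lower barrier does not hold: the barrier in electronic energy above the reactant at its lowest located minimum at ωB97M-V/def2-TZVP//B3LYP-D3(BJ)/def2-SVP in the gas phase for the hydrogen member, 41.1 kcal/mol, is lower than that for the fluoro member, 42.7 kcal/mol. The blind forecast of 1.2 kcal/mol for the gap by which the fluoro member would lie below the other, both barriers taken in electronic energy above the reactant at its lowest located minimum at ωB97M-V/def2-TZVP//B3LYP-D3(BJ)/def2-SVP in the gas phase, came out 2.8 kcal/mol too large.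

Now put the one change in a single line: what does it do to the barrier? The barrier in electronic energy above the reactant at its lowest located minimum at ωB97M-V/def2-TZVP//B3LYP-D3(BJ)/def2-SVP in the gas phase of the fluoro member lies 1.6 kcal/mol above that of the hydrogen member.

Next you look at each member's transition state. By bond order is meant the Wiberg bond order in the IAO basis, at B3LYP-D3(BJ)/def2-SVP. Both changing bonds meet at C5, in the ring that carries the para group. Take C5-N8, the bond that forms, and then C5-O2, the bond that breaks: how long is each, and how far has each come? The two members are about the same in the C5-N8 distance, the C5-O2 distance, the share of its change in bond order that C5-N8 has made and the share of its change in bond order that C5-O2 has made, all at the transition state.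

Where on the path does the saddle point sit? The transition state is central in both members.

And where does the step end? The reaction energy in electronic energy between the separate, relaxed molecules of the two sides at ωB97M-V/def2-TZVP//B3LYP-D3(BJ)/def2-SVP in the gas phase for the hydrogen member, -20.1 kcal/mol, and that for the fluoro member, -20.0 kcal/mol, are about the same.

Finally, you can hold the pair against the method that supplied the geometries: the barrier in electronic energy above the reactant at its lowest located minimum at B3LYP-D3(BJ)/def2-SVP in the gas phase for the hydrogen member, 40.8 kcal/mol, is lower than that for the fluoro member, 41.9 kcal/mol.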